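In `CC1(C[C:4](C)=[O:1])C[CH2:3][C:8]1=O>>CC12C[C:4](C)([O:1][C:8]1=O)[CH2:3]C2`, two ketone groups stand in one molecule: C4 bears O1 and a methyl group, and C8 belongs to a four-membered ring and has the methylene carbon C3 as its neighbour.

A class here gathers steps in which the same bonds change; in this step a carbon-carbon bond forms, a carbon-oxygen bond forms, a carbon-carbon bond breaks and a carbon-oxygen double bond becomes a single bond; its fellow members are steps that start from one molecule, from two public data sets, recomputed here. In the steps of one class the same bonds change and the same ones share an atom; the members have at most 10 non-hydrogen atoms.

The four-membered ring makes the reactant a cyclobutanone. Its other two members are a second methylene group and a quaternary carbon, which is bonded to C8 and carries a methyl group. The same quaternary carbon carries the side chain of the open ketone: one methylene group links it to C4. Along this chain C4 stands three bonds from C8. In the step, C3 passes from C8 to C4: C3-C8 breaks and C4-C3 forms. O1 passes the other way and gains a bond to C8: C8-O1 forms, and C4-O1 drops to a single bond. C3, C4, O1 and C8 are the reacting atoms, and at the saddle point they form a ring of four atoms. The product is a bridged bicyclic lactone with seven ring atoms. C4 now bears O1, C3, a methyl group and the methylene link, while C8 is the carbonyl carbon of an ester group whose ring oxygen is O1. C4 and the quaternary carbon are the bridgeheads, joined by three bridges: the former side-chain methylene group, C3 with the second methylene group, and the pair O1 and C8.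

The geometries come from B3LYP-D3(BJ)/def2-SVP; the barriers, electronic energies in the gas phase, count from the minimum at the reactant end of the path. At B3LYP-D3(BJ)/def2-SVP this step's barrier is 66.1 kcal/mol, at ωB97M-V/def2-TZVP 67.7 kcal/mol: a move by +1.6 kcal/mol. Of its class 119 steps are computed alike: for them that move has a median of -0.3 kcal/mol, and eight of ten lie between -3.0 kcal/mol and +3.2 kcal/mol: this step lies inside that span. A small median move, -0.3 kcal/mol: the allowance is what to mind; take the barrier at B3LYP-D3(BJ)/def2-SVP of a next step computed alike and add the median of its class; the barrier at ωB97M-V/def2-TZVP should lie within 3.5 kcal/mol of that: of the steps counted, eight of ten or more bear that out. With nothing added this step's barrier at B3LYP-D3(BJ)/def2-SVP lies 1.6 kcal/mol from the one at ωB97M-V/def2-TZVP; the class's median brings it to 65.8 kcal/mol, which is 1.9 kcal/mol off: within the allowance; for this one step adding the median widens the miss. This step is one of the 119 steps counted.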